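Which bonds have to be made and broken in `CC(C)(C)[S@@:7](=[O:5])[S:1][CH2:4]C1CC1>>CC(C)(C)[S:7][OH:5].C1CC1[CH:4]=[S:1]`?

H4-O5 is the bond to make, and H4-C4 and S1-S7 are the bonds to break. The step drawn here, read from left to right, is a syn elimination of a thiosulfinate over five centres, giving a thiocarbonyl compound and a sulfenic acid. Let us take the left side slowly. The reactant `CC(C)(C)[S@@:7](=[O:5])[S:1][CH2:4]C1CC1` is a thiosulfinate in which S7 carries three partners: a tert-butyl group, O5 through a drawn double bond, and S1. S7 is drawn as a stereocentre. S1 links S7 to C4, a methylene carbon that holds H4, a second hydrogen and a cyclopropyl ring. On the right side stand two separate molecules. One of them, the sulfenic acid `CC(C)(C)[S:7][OH:5]`, has the tert-butyl group on S7, S7 bonded to O5, and O5 bonded to the former H4. The other, the thiocarbonyl compound `[S:1]=[CH:4]C1CC1`, has C4 bearing the cyclopropyl ring and one hydrogen. H4 passes from C4 to O5. C4-S1 rises to a double bond, and S7-O5 drops to a single bond. At the transition state, O5, S7, S1, C4 and H4 form a ring of five atoms.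

A reaction energy is the difference between the separate, relaxed molecules of the two sides; the two levels differ in how the energy is computed, not in the structures: the geometries are those of B3LYP-D3(BJ)/def2-SVP; all energies are electronic energies in the gas phase. For this step the calculation gives a reaction energy of 16.7 kcal/mol at M06-2X/def2-TZVP and of 18.5 kcal/mol at ωB97M-V/def2-TZVP, a shift of +1.8 kcal/mol. Within the class, over 96 counted steps, the median shift is +1.5 kcal/mol, with eight of ten between +0.9 kcal/mol and +2.0 kcal/mol; among those counted, this step lies inside that span. On a further step of the class, the class's rule gives that step's reaction energy at ωB97M-V/def2-TZVP as the one at M06-2X/def2-TZVP plus 1.5 kcal/mol; 0.6 kcal/mol is the margin (how far that span reaches from its median); the margin is on the shift between the two levels alone, not on how accurate either level is. Applied to this step, the rule turns 16.7 kcal/mol into 18.2 kcal/mol (plus 1.5 kcal/mol), where ωB97M-V/def2-TZVP gives 18.5 kcal/mol, a gap of 0.3 kcal/mol, inside the margin; the rule aside, 1.8 kcal/mol separates the value at M06-2X/def2-TZVP from the value at ωB97M-V/def2-TZVP.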